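What sits on the reacting atoms as drawn? The reactant `CC[C@@H:5]1[CH:6]=[CH:7][CH2:2]1` is a ring of four carbons with one substituent, an ethyl group. That group stands on C5, which also carries one hydrogen and is the stereocentre of the molecule. C6 and C7 carry one hydrogen each, and C2 is a methylene carbon with two hydrogens.

How are these atoms linked? The labelled form `CC[C@@H:5]1[CH:6]=[CH:7][CH2:2]1` gives the way round the ring: C5 to C6, C6 to C7, C7 to C2, and C2 back to C5. The double bond of the ring is C6-C7. C5 and C2 are the two saturated ring carbons, and C5-C2 joins them directly, on the side of the ring across from C6-C7.

Which bonds change? The reaction as drawn is `CC[C@@H:5]1[CH:6]=[CH:7][CH2:2]1>>CC/[CH:5]=[CH:6]/[CH:7]=[CH2:2]`. One molecule stands on each side, with the same atoms on both, one ring on the left and none on the right. C5-C2 breaks. C5-C6 rises to a double bond. C7-C2 rises to a double bond. C6-C7 drops to a single bond. One bond breaks here, and none forms.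

What does the product look like? It is an open chain of six carbons, a conjugated diene with C6-C7 as the single bond between its two double bonds. C2 is now a methylene end, joined only to C7. The ethyl group has stayed on C5, and C5 is a stereocentre no longer. The double bond at C5-C6 is drawn trans, with the ethyl group and C7 on opposite sides of it.

What does it cost to reach the saddle point between these two structures?

Each number in a solvent rests on single points at the gas-phase geometries, in electronic energy at B3LYP-D3(BJ)/def2-SVP, and is set against the gas phase; the barrier is counted from the minimum at the reactant end of the path; up to 0.5 kcal/mol counts as about the same.

The calculation finds a barrier of 33.2 kcal/mol in the gas phase.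

None of the four media moves the barrier by more than 0.5 kcal/mol: acetonitrile down 0.4 in the conductor-like model and 0.0 in SMD, toluene down 0.2 and up 0.3: all four count as about the same as in the gas phase.

By charge is meant the IAO charge.

The labelled atoms are C5, C6, C7 and C2, the ring carbons as drawn, and at them C5-C2 breaks, C5-C6 and C7-C2 each rise to a double bond, and C6-C7 drops to a single bond.

Signs aside, the labelled atoms bear about as much charge at the transition state as at the reactant end of the path: within 0.10 e.

Take the 8,461 steps computed alike whose labelled atoms bear about as much charge, signs aside, at the transition state, within 0.10 e: in every 100 of them acetonitrile in the conductor-like model lowers the barrier in 54, leaves it about the same in 33 and raises it in 13; this step is among the 33 with about the same barrier; in SMD acetonitrile leaves this step's barrier about the same.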